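`C[C:8]([CH3:1])=[C:9](C)[CH-:2][N+:6]#[C:3]C#N>>C[C:8](=[CH2:1])/[C:9](C)=[CH:2]\[N:6]=[CH:3]\C#N`

`C[C:8]([CH3:1])=[C:9](C)[CH-:2][N+:6]#[C:3]c1ccccc1>>C[C:8](=[CH2:1])/[C:9](C)=[CH:2]\[N:6]=[CH:3]\c1ccccc1`

Read from left to right, both reactions drawn here are of one class: each is a [1,6] shift of hydrogen from a methyl group, cis to the dipole on the far carbon of the vinyl group, to the nitrile carbon of a C-vinyl nitrile ylide, giving a 2-azatriene.

One change between the two structures: C3 bears a cyano group in the cyano member and a phenyl group in the phenyl member. The rest of the drawing is identical, and the atom labels carry over from one to the other. Each reactant is a nitrile ylide with a formal negative charge on C2 and a formal positive charge on N6, and N6 is triple-bonded to C3. C2 is also bonded to C9, which bears a methyl group and is double-bonded to C8. C8 carries two methyl groups, and the carbon of one of them is C1, which holds H1. In both members, H1-C1 breaks and H1-C3 forms. C1-C8 rises to a double bond, C8-C9 drops to a single bond, and C9-C2 rises to a double bond. Note for later: the changed group sits directly on C3, an atom that gains a bond, the new one to H1. Each product has no formal charges. It has a methylene end at C1, a methyl group on each of C8 and C9, and C3 double-bonded to N6. C3 there holds the former H1 and the cyano group in the cyano member's product, the former H1 and the phenyl group in the phenyl member's.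

Which barrier is the lower is said only for gaps over 1.0 kcal/mol; the two barriers have the same kind of zero: the reactant at its lowest located minimum; no structure is optimised anew for the other kind of energy: geometries and harmonic frequencies are those of B3LYP-D3(BJ)/def2-SVP; the numbers compared are barriers at B3LYP-D3(BJ)/def2-SVP in the gas phase; the free energies are for 298.15 K, each molecule taken as an ideal gas at 1 atm. The cyano member comes to a barrier of 13.9 kcal/mol in electronic energy, the phenyl member to one of 11.5 kcal/mol: the phenyl member has the lower barrier, by 2.4 kcal/mol. The cyano member's barrier stands at 13.5 kcal/mol and the phenyl member's at 11.7 kcal/mol in free energy; between the two lies a gap of 1.8 kcal/mol, the phenyl member being the lower. The barriers move by -0.4 kcal/mol for the cyano member and by +0.2 kcal/mol for the phenyl member between electronic energy and free energy: the gap (the phenyl member's barrier less the cyano member's) goes from -2.4 kcal/mol to -1.8 kcal/mol and so moves by 0.6 kcal/mol. Across 123 counted pairs of 113 reactions in this class, 0.7 kcal/mol is the median size of a barrier's move and 0.3 kcal/mol that of a gap's; eight of ten gaps move by 0.8 kcal/mol or less; of the 40 pairs with a called gap in electronic energy the order is the same in free energy for 30, the other way round for none and too close to call for 10; this pair is among those counted. As for a further pair of this class, the gap in free energy is estimated as the gap in electronic energy, plus or minus 0.8 kcal/mol in eight cases of ten; a barrier by itself moves by 0.7 kcal/mol in the median, at least twice as far as a gap (0.3 kcal/mol); these numbers are on the change of the kind of energy alone, not on how true the harmonic treatment is. This pair's gap moves by 0.6 kcal/mol, within the allowance of 0.8 kcal/mol; the order of the two holds, with the phenyl member the lower in electronic energy as in free energy.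

How often such an estimate holds was counted on some computed cases of the class; for further cases it may hold less often.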